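`C/[CH:8]=[N+:2](/C)[O-:4].CC[CH:6]=[C:5](C)C>>CC[C@@H:6]1[C@@H:8](C)[N:2](C)[O:4][C:5]1(C)C`

`C/[CH:8]=[N+:2](/C)[O-:4].C[C:5](C)=[CH:6]CC#N>>C[C@H:8]1[N:2](C)[O:4][C:5](C)(C)[C@@H:6]1CC#N`

Read from left to right, both reactions drawn here are of one class: each is a 1,3-dipolar cycloaddition of a nitrone to an alkene.

Both reactions start from the same nitrone: N2 stands between C8 and O4 and carries a methyl group, C8 carries a methyl group and one hydrogen, and the formal charges are plus on N2 and minus on O4. Both alkenes share one frame as well: C5 carries two methyl groups, and C6, its partner in the double bond, carries one hydrogen and one further group. The bond changes are the same in both reactions. C8-C6 forms and O4-C5 forms, so the two ends of the nitrone close onto the two alkene carbons. C8-N2 drops to a single bond, C6-C5 drops to a single bond, and no bond breaks outright as drawn. The one change is the group on C6. In the ethyl member it is an ethyl group; in the cyanomethyl member it is a methylene bearing a cyano group. Either way, that group is attached directly to C6, an atom that gains a bond. Each product is a saturated five-membered ring running O4, N2, C8, C6, C5, uncharged, with methyl groups on N2 and C8 and two on C5.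

No structure is optimised anew for either level: the geometries are those of B3LYP-D3(BJ)/def2-SVP; a gap is called only where it is larger than 1.0 kcal/mol; the barriers are given in electronic energy, in the gas phase; the zero of both barriers is the separated molecules.

At B3LYP-D3(BJ)/def2-SVP the calculation gives 11.2 kcal/mol for the ethyl member and 8.9 kcal/mol for the cyanomethyl member, a gap of 2.3 kcal/mol with the cyanomethyl member as the lower.

The ethyl member's barrier stands at 17.3 kcal/mol and the cyanomethyl member's at 15.2 kcal/mol at B3LYP-D3(BJ)/def2-TZVP; the cyanomethyl member's is the lower by 2.1 kcal/mol.

Between B3LYP-D3(BJ)/def2-SVP and B3LYP-D3(BJ)/def2-TZVP the two barriers move by +6.1 kcal/mol (the ethyl member) and +6.3 kcal/mol (the cyanomethyl member); the gap, the cyanomethyl member's barrier less the ethyl member's, goes from -2.3 kcal/mol to -2.1 kcal/mol: a move of 0.2 kcal/mol.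

Over 436 counted pairs, made of 554 reactions of this class, the same change of level moves a barrier by 5.5 kcal/mol in the median and a pair's gap by 0.5 kcal/mol, sizes without sign; eight of ten gaps move by 1.0 kcal/mol or less; where the gap is called at B3LYP-D3(BJ)/def2-SVP, in 321 pairs, the order holds at B3LYP-D3(BJ)/def2-TZVP in 289, turns in 2 and is too close to call in 30; the class's count takes in this pair too.

Should a further pair of this class come up, what the gap is at B3LYP-D3(BJ)/def2-SVP serves as the estimate at B3LYP-D3(BJ)/def2-TZVP, and eight of ten stay within 1.0 kcal/mol of that; a single barrier is another matter: its median move, 5.5 kcal/mol, is at least twice the gap's, 0.5 kcal/mol; these numbers leave aside how near either level comes to the truth.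

Worked on this pair: a move of 0.2 kcal/mol, within the allowance of 1.0 kcal/mol; and the order stands: the lower barrier is the cyanomethyl member's at B3LYP-D3(BJ)/def2-SVP and at B3LYP-D3(BJ)/def2-TZVP.

How often such an estimate holds was counted on some computed cases of the class; for further cases it may hold less often.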